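Start with the groups on and next to the reacting atoms in this step: `C=[C:7]1O[CH:2]=[C:5](N)[N:1]1C>>C=[C:7]1O[CH:2]1/[C:5](N)=[N:1]/C`. The steps of its class are taken from two public data sets and computed anew: those in which the same pattern of bonds between the same elements forms, breaks and changes in order.

What do you find at each reacting atom of the reactant? C5 carries an amino group and stands in a ring double bond to C2. C2 carries one hydrogen and the ring oxygen. N1 carries a methyl group and links C5 to C7. C7 carries the ring oxygen and an exocyclic methylene group, joined to it by a double bond. And the molecule as a whole? You are looking at a neutral five-membered ring made of N1, C5, C2, the oxygen and C7.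

Which bonds change? Take them one at a time, and keep your eye on the labels. C7-C2 forms, between two atoms that the ring oxygen already joins. N1-C7 breaks, and that opens the five-membered ring. N1-C5 rises to a double bond. C5-C2 drops to a single bond. How many atoms carry these changes? Four: at the saddle point, the reacting atoms C7, C2, C5 and N1 form a ring of four atoms. The oxygen keeps both of its bonds, and no hydrogen changes its place. Reactant and product are therefore isomers.

What is new in the product? You now have a three-membered ring of C7, C2 and the oxygen. C7 bears the methylene group, and C2 bears its hydrogen and a side chain through C5. In that chain, C5 bears the amino group and a double bond to N1, and N1 bears the methyl group.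

The geometries come from B3LYP-D3(BJ)/def2-SVP; the barriers, electronic energies in the gas phase, count from the minimum at the reactant end of the path. The barrier of this step: 75.1 kcal/mol at M06-2X/def2-TZVP; 74.0 kcal/mol at ωB97M-V/def2-TZVP; the move, -1.1 kcal/mol. The 196 steps of its class computed alike show -1.6 kcal/mol in the median for that change, eight of ten between -2.2 kcal/mol and 0.0 kcal/mol: this step lies inside that span. For a next step of this class computed alike: add the class's median to the barrier at M06-2X/def2-TZVP and allow for 1.6 kcal/mol: in eight of ten or more of these steps the sum lay that near the barrier at ωB97M-V/def2-TZVP. This step's own sum, 73.5 kcal/mol, misses its barrier at ωB97M-V/def2-TZVP by 0.5 kcal/mol: within the allowance; without the median added the miss is 1.1 kcal/mol; this step is itself among the 196 steps counted.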